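On the left of `[CH:6]#[CH:1].FC(F)O[BH:8]OC(F)F>>FC(F)O[B:8](OC(F)F)[CH:6]=[CH2:1]` stand two molecules: at the boron B8 of the one sit two difluoromethoxy groups, each attached through its oxygen, and the hydrogen H8; the other is acetylene, whose carbons C6 and C1 each bear one hydrogen besides their triple bond to one another. The step drawn here, read from left to right, is a hydroboration of an alkyne by a free monomeric borane, boron and hydrogen adding to one side over four centres. Each oxygen on B8 links it to a carbon that bears two fluorines and one hydrogen, and neither molecule carries a formal charge as drawn. On the product side stands a single molecule, an ethenyl boron compound in which B8 bears C6 and the two difluoromethoxy groups. The new bonds are C6-B8 and C1-H8, which join the two molecules at the two carbons of the acetylene. B8-H8 is gone, the one bond that breaks, and H8 passes from B8 to C1. C6-C1, triple in acetylene, is drawn double in the product. C6 has three neighbours on the product side: B8, C1 and one hydrogen. C1 also has three: C6 and two hydrogens, one of them the former H8, which makes it a methylene end. The geometries come from B3LYP-D3(BJ)/def2-SVP and stay the same at both levels; electronic energies in the gas phase are used throughout; a reaction energy is the difference between the separate, relaxed molecules of the two sides. At B3LYP-D3(BJ)/def2-SVP this step's reaction energy is -56.1 kcal/mol; at B3LYP-D3(BJ)/def2-TZVP it is -51.0 kcal/mol: the reaction energy shifts by +5.1 kcal/mol. For this class (104 counted steps), the median shift is +4.4 kcal/mol and eight of ten fall between +4.0 kcal/mol and +5.3 kcal/mol; among those counted, this step lies inside that span. On a further step of the class, the reaction energy at B3LYP-D3(BJ)/def2-TZVP is estimated as the one at B3LYP-D3(BJ)/def2-SVP plus 4.4 kcal/mol, usually to within 0.9 kcal/mol, as far as that span reaches from the median; that margin is on the change of level alone. Worked on this step, -56.1 kcal/mol plus 4.4 kcal/mol makes -51.7 kcal/mol; the value computed at B3LYP-D3(BJ)/def2-TZVP is -51.0 kcal/mol; the two values lie 0.7 kcal/mol apart, inside the margin.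

How often such an estimate holds was counted on some computed cases of the class; for further cases it may hold less often.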